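On seeing `[cH:5]1[cH:8][c:2]([nH]c1-c1cc2c(NC(=O)C2)cc1)C#N.[C:4](F)(F)F>>c1c2CC(Nc2ccc1C1=[CH:5][C@H:8]([C:4](F)(F)F)[C:2](C#N)N1)=O`, the forecaster thought of an electrophilic radical meeting an electron-rich ring. The step is an attack of a small carbon radical at a ring carbon of a five-membered aromatic ring.

In the substrate, C2 carries the cyano group, and C8 stands between C2 and C5 in the five-membered ring. The new bond C8-C4 forms, and in the product C8 bears the trifluoromethyl group and one hydrogen.

The forecaster reasoned that addition at C8 would leave an unpaired electron on C2. It argued that the ring nitrogen, the cyano group and the double bond to C5 should all stabilise that centre, though it was mistaken to count the double bond, which is not directly conjugated with C2 once C8 is saturated. The forecaster judged that this stabilisation should make the step clearly exothermic and outweigh the loss of the aromatic ring. The forecaster thought the radical reactive and strongly electrophilic. It reasoned that the aryl substituent should raise the highest occupied orbital and favour charge transfer toward the radical, while the cyano group would offset this only slightly. The forecaster reasoned that hindrance should be minimal with only a hydrogen on C8. It concluded that a strongly exothermic step with a good polar match should have an early transition state and a long forming C8-C4 bond. That match should keep the barrier down. Attack at a beta position was expected to be less favourable than at an alpha position, and the forecaster expected this to keep the barrier from vanishing.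

Turning to the energies, the measure is gas-phase electronic energy, from the isolated molecules. The neural network potential OrbMol v2 yielded the geometries and energies.

The computation finds a -26.6 kcal/mol reaction energy between the isolated, relaxed molecules of the two sides. The step faces a 3.2 kcal/mol barrier, and the blind forecast of 3.0 kcal/mol for the barrier lay 0.2 kcal/mol too low. The barrier rests on one initial conformer.

The two ring bonds at C8 come next. The optimised structures have C2-C8 at 1.37 Å at the reactant end of the path, then C2-C8 measuring 1.40 Å in the transition structure, then C2-C8 measuring 1.50 Å at the product end. The neighbouring ring bond shows C8-C5 measuring 1.41 Å at the path's start, then C8-C5 measuring 1.43 Å in the transition structure, then C8-C5 measuring 1.51 Å at the path's end.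

That leaves the new bond. The product has C8-C4 of length 1.53 Å at the path's end. The saddle point has C8-C4 of length 2.21 Å in the transition structure, and the forecast of 2.35 Å for C8-C4 came out 0.14 Å too long. The potential stands in for ωB97M-V/def2-TZVPD. The energy of the separated reactants was raised by four tenths of a kcal/mol, to match DFT on related steps.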